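`O=[C:6]=[CH:2]c1cccs1.C(c1cccs1)=[C:8]=[O:5]`

Start with what hangs on the reacting carbons. The two molecules are identical as drawn: a ketene whose end carbon carries one hydrogen and a thienyl group, attached through the ring carbon next to sulfur. In one molecule that end carbon is C2, and the central ketene carbon bonded to it is C6, which carries the ketene oxygen. In the other molecule the central ketene carbon is C8 and its oxygen is O5. The thienyl-bearing carbon next to C8 has no label, and it stays doubly bonded to C8 as drawn.

The reaction is written `O=[C:6]=[CH:2]c1cccs1.C(c1cccs1)=[C:8]=[O:5]>>O=[C:6]1[C@H:2](c2cccs2)/[C:8](=C\c2cccs2)[O:5]1`.

Read across the arrow, C2 of one ketene bonds to C8 of the other, and O5 of that other ketene bonds to C6. C2-C8 is a new bond. C6-O5 is a new bond. C2-C6 drops to a single bond, and C8-O5 drops to a single bond. The product holds a four-membered ring of three carbons and one oxygen, a beta-lactone.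

Each atom of that ring can be checked against the drawing. C6 is the ring carbonyl carbon: it keeps its own double-bonded oxygen and now also holds O5. O5 bridges C6 and C8. C2 is a ring carbon with its hydrogen and its thienyl group, and the drawing fixes its configuration. C8 carries the outer double bond to the carbon with the other thienyl group, and the drawing fixes the geometry of that bond too. Both sulfur rings come through intact as drawn.

How high is the pass from the two ketenes to this ring?

No structure was relaxed in a solvent: each number there rests on single points at the gas-phase geometries and is set against the gas phase; energies are electronic, at B3LYP-D3(BJ)/def2-SVP, the barrier counted from the complex of the two partners; 0.5 kcal/mol or less counts as about the same.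

For the joining of C2 to C8 and of O5 to C6, the calculation finds a barrier of 24.9 kcal/mol in the gas phase.

In the conductor-like model acetonitrile lowers the barrier by 3.3 kcal/mol and toluene lowers it by 1.8 kcal/mol.

In SMD acetonitrile lowers the barrier by 3.4 kcal/mol and toluene lowers it by 1.7 kcal/mol.

For each solvent the two continuum models, the conductor-like one and SMD, give barriers within 0.5 kcal/mol of each other.

The charges are IAO charges.

The labelled atoms are C2 and C6, the end and central carbons of one ketene, and C8 and O5, the central carbon and oxygen of the other; C2-C8 and C6-O5 are the new bonds, C2-C6 drops to a single bond, and C8-O5 drops to a single bond.

At the transition state the labelled atoms bear about as much charge, signs aside, as at the reactant end of the path.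

In every 100 steps computed alike whose labelled atoms bear about as much charge, signs aside, at the transition state, acetonitrile in the conductor-like model lowers the barrier in 51, raises it in 16 and leaves it about the same in 33: this step belongs to the 51 with the lower barrier; in SMD acetonitrile lowers this step's barrier.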